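The question is which bonds have to be made and broken to carry `COC[C:3]#[N+:8][S-:7].CCS(=O)(=O)[C:1]#[N:5]>>CCS(=O)(=O)[c:1]1[s:7][n:8][c:3](COC)[n:5]1` from left to right, and what stands at the reacting atoms. C3-N5 and S7-C1 are the two bonds to be made. On the product side the triple bonds C3-N8 and N5-C1 are gone, and ring bonds join the same atoms. As drawn, from left to right, this step is a 1,3-dipolar cycloaddition of a nitrile sulfide to a cyano group. The first molecule is a chain of C3, N8 and S7: C3 is triple-bonded to N8, N8 bears a formal positive charge, and S7, bonded to N8 alone, bears a formal negative charge. C3 also carries a methoxymethyl group, joined through its methylene carbon. The second molecule is ethylsulfonyl cyanide: C1 is triple-bonded to N5, and its other bond goes to the sulfur of the ethylsulfonyl group, which also holds two oxygens and an ethyl group. On the right stands one neutral molecule, a thiadiazole with a five-membered ring running S7, N8, C3, N5, C1 and back to S7. There C1 has two sulfur neighbours, S7 in the ring and the sulfonyl sulfur outside it, and C3 has two nitrogen neighbours, N8 and N5. One set of geometries, optimised at B3LYP-D3(BJ)/def2-SVP, serves both levels; each reaction energy is taken between the separate, relaxed molecules of the two sides; the energies are electronic, in the gas phase. From M06-2X/def2-TZVP to ωB97M-V/def2-TZVP this step's reaction energy goes from -61.6 kcal/mol to -66.6 kcal/mol; that is a shift of -5.0 kcal/mol. Among the 68 steps counted for this class, the shift has its median at -5.0 kcal/mol; -5.7 kcal/mol to -4.2 kcal/mol holds eight of ten; this step is not among those counted; it lies inside that span. On a further step of the class, the class's rule gives that step's reaction energy at ωB97M-V/def2-TZVP as the one at M06-2X/def2-TZVP less 5.0 kcal/mol, allowing 0.8 kcal/mol, that span's farthest reach from its median; it is the shift's spread that the margin measures: how near either level comes to the true value is another matter. On this step -61.6 kcal/mol less 5.0 kcal/mol gives -66.6 kcal/mol, which is the value computed at ωB97M-V/def2-TZVP to the tenth; if the 5.0 kcal/mol is left out, the gap comes to 5.0 kcal/mol.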